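`O=[N+]([O-])c1cccc([C@H:2]2[CH:5]=[CH:9][CH2:3][S@:4](=O)[O:1]2)c1>>O=[N+]([O-])c1cccc(/[CH:2]=[CH:5]/[CH:9]=[CH2:3])c1.O=[S:4]=[O:1]`

`C[C@@H:2]1[CH:5]=[CH:9][CH2:3][S@@:4](=O)[O:1]1>>C/[CH:2]=[CH:5]/[CH:9]=[CH2:3].O=[S:4]=[O:1]`

Each of the two reactions drawn here, read from left to right, is a retro-hetero-Diels-Alder loss of sulfur dioxide from a sultine to a diene.

Both the 3-nitrophenyl member and the methyl member are built on one six-membered ring, which reads O1, C2, C5, C9, C3, S4 and back to O1. C5 and C9 carry the ring's double bond, C3 is a methylene, and S4 holds a second oxygen outside the ring, double-bonded to it. C2 and S4 are both stereocentres as drawn.

The bond changes are the same in both members. C3-S4 breaks and C2-O1 breaks, which opens the ring at two places and lets the sulfur leave with both its oxygens. No bond forms between atoms that were apart. C9-C5 drops to a single bond, C3-C9 rises to a double bond, C5-C2 rises to a double bond, and O1-S4 rises to a double bond. At the transition state the reacting atoms form a ring of six atoms, exo in both members.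

The one change is the group on C2. The 3-nitrophenyl member has a benzene ring bonded to C2 through one ring carbon, with the nitro group meta to that carbon. The methyl member has a methyl group there. In both, the group sits directly on a reacting atom, one that gives up its bond to O1 and ends double-bonded to C5. The products are sulfur dioxide and a diene running C2, C5, C9, C3, with a methylene end at C3, the group still on C2, and the C5-C2 double bond drawn trans.

The zero of both barriers is the reactant at its lowest located minimum; both media use one set of geometries, optimised in the gas phase; a gap is called only where it is larger than 1.0 kcal/mol; the kind of energy and the level stay the same throughout: electronic energy, at B3LYP-D3(BJ)/def2-SVP.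

The barriers in the gas phase are 15.9 kcal/mol for the 3-nitrophenyl member and 18.7 kcal/mol for the methyl member; between the two lies a gap of 2.8 kcal/mol, the 3-nitrophenyl member being the lower.

The 3-nitrophenyl member's barrier stands at 15.9 kcal/mol and the methyl member's at 18.7 kcal/mol in a conductor-like polarizable continuum model of toluene: the 3-nitrophenyl member has the lower barrier, by 2.8 kcal/mol.

Going from the gas phase to the conductor-like model of toluene, the barrier of the 3-nitrophenyl member moves by 0.0 kcal/mol, that of the methyl member by 0.0 kcal/mol; the gap, the methyl member's barrier less the 3-nitrophenyl member's, stays at +2.8 kcal/mol: unchanged to the tenth.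

Across 240 counted pairs of 221 reactions in this class, a single barrier moves by a median of 0.3 kcal/mol, the gap of a pair by a median of 0.2 kcal/mol, signs left aside; eight of ten gaps stay within 0.4 kcal/mol; among the 117 pairs with a called gap in the gas phase the order is the same in the conductor-like model of toluene for 112, the other way round for none and too close to call for 5; this pair is among those counted.

Turning to a further pair of the class, the estimate of the gap in the conductor-like model of toluene is the gap in the gas phase, to within 0.4 kcal/mol in eight cases of ten; a barrier by itself moves by 0.3 kcal/mol in the median, more than a gap (0.2 kcal/mol) but less than twice as far; these numbers leave aside how near the continuum model comes to the truth.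

With 0.0 kcal/mol, the move of this pair's gap lies within the allowance of 0.4 kcal/mol; the order of the two holds, with the 3-nitrophenyl member the lower in the gas phase as in the conductor-like model of toluene.

How often such an estimate holds was counted on some computed cases of the class; for further cases it may hold less often.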